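Before any calculation, a forecaster could see the two structures, the bonds that change, the level and the medium; it could see no number of the calculation. The step as drawn is `[N-:3]=[N+:2]=[O:5].c1cncc(C[C:4]#[CH:1])c1>>c1cncc(C[c:4]2[n:3][n:2][o:5][cH:1]2)c1`. As drawn, from left to right, this step is a 1,3-dipolar cycloaddition of nitrous oxide to an alkyne. Partner A is `[N-:3]=[N+:2]=[O:5]`, which bears N2, N3 and O5, and partner B is `[CH:1]#[C:4]Cc1cccnc1`, which bears C1 and C4. Read off the structures, partner A is a chain of three atoms with N2 in the middle, the formal positive charge on N2, the formal negative charge on N3 and O5 at the other end. In partner B, C1 is the terminal alkyne carbon and carries hydrogen, while C4 is the internal alkyne carbon and carries a methylene group joined to a pyridine ring. Two bonds form, O5-C1 and N3-C4. The product carries a ring of five atoms, running O5, N2, N3, C4, C1, and the pyridine ring stays outside it, joined through the methylene group to C4.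

The forecaster judged partner A to be a sluggish dipole. It reasoned that the linear dipole would have to bend on the way to the transition state and that this bending would cost energy. The forecaster thought that the methylene group would insulate the pyridine ring from the triple bond. It concluded that neither partner would bring electronic activation and that the climb from the complex of the two partners would be hard. The forecaster reasoned that N3 would be the nucleophilic end (probably a mistake, since in nitrous oxide that end is usually the oxygen) and would reach toward C4. It expected C4 to be the slightly more electrophilic carbon. It thought that O5 would bond poorly, so that the O5-C1 distance should be the longer of the two forming bonds. The forecaster concluded that the transition state should stand midway along the path because the climb would be hard and the overall conversion would release energy.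

Energy comes next. Unless the sentence names something else, read every energy as electronic energy at ωB97M-V/def2-TZVP on geometries from B3LYP-D3(BJ)/def2-SVP in the gas phase and every barrier as measured from the complex of the two partners. The frontier orbitals open the account. Partner A has the HOMO of partner A at -9.4 eV at B3LYP-D3(BJ)/def2-SVP and the LUMO of partner A at -0.5 eV at B3LYP-D3(BJ)/def2-SVP. Partner B has the HOMO of partner B at -7.0 eV at B3LYP-D3(BJ)/def2-SVP and the LUMO of partner B at -0.8 eV at B3LYP-D3(BJ)/def2-SVP. The gap from the HOMO of partner A to the LUMO of partner B at B3LYP-D3(BJ)/def2-SVP, 8.5 eV, is larger than the gap from the HOMO of partner B to the LUMO of partner A at B3LYP-D3(BJ)/def2-SVP, 6.5 eV. The saddle point can be split into the price of deforming each partner and the interaction between them. The 30.4 kcal/mol of electronic energy to distort partner A, the 9.3 kcal/mol of electronic energy to distort partner B and the electronic interaction energy of -16.1 kcal/mol between them add up to the barrier of 23.6 kcal/mol in electronic energy above the separated molecules at B3LYP-D3(BJ)/def2-SVP in the gas phase. The electronic distortion energy of partner B at B3LYP-D3(BJ)/def2-SVP in the gas phase, 9.3 kcal/mol, is smaller than that of partner A, 30.4 kcal/mol. The climb that the step has to make comes out as a barrier of 31.5 kcal/mol in electronic energy above the complex of the two partners at ωB97M-V/def2-TZVP//B3LYP-D3(BJ)/def2-SVP in the gas phase. The blind forecast of 31.0 kcal/mol for the barrier in electronic energy above the complex of the two partners at ωB97M-V/def2-TZVP//B3LYP-D3(BJ)/def2-SVP in the gas phase lies 0.5 kcal/mol under the calculated value and counts as a hit. Beyond the saddle point the path ends at the product, with a reaction energy of -42.9 kcal/mol in electronic energy between the minima at the two ends of the path at ωB97M-V/def2-TZVP//B3LYP-D3(BJ)/def2-SVP in the gas phase.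

The geometry of the saddle point is the next question. The optimised structure has O5-C1 measuring 2.11 Å at the transition state. The forecast of 2.45 Å for O5-C1 is 0.34 Å longer than the calculated value. On the nitrogen side stands N3-C4 measuring 2.04 Å. The forecast of 2.20 Å for N3-C4 is 0.16 Å longer than the calculated value. In the product ring the two bonds appear as O5-C1 measuring 1.33 Å at the product end of the path and N3-C4 measuring 1.38 Å.

The electronic side comes next. The bond orders are of Wiberg's kind, in the IAO basis and the charges are IAO charges, at B3LYP-D3(BJ)/def2-SVP. The forming bonds stand at O5-C1 with a bond order of 0.30 at the transition state and N3-C4 with a bond order of 0.37. Inside the partners the calculation has O5-N2 with a bond order of 1.43, N2-N3 with a bond order of 2.13 and C1-C4 with a bond order of 2.47. At the saddle point charge has passed between the partners. Partner B has given up 0.10 e of charge at the transition state, and partner A has taken up 0.10 e of charge at the transition state. The terminal alkyne carbon C1 carries a charge of -0.24 e on C1 at the reactant end of the path and then a charge of -0.17 e on C1 at the transition state. Along the path the bonds change in one stage. O5-C1 has made 25% of its change in bond order at the transition state, and N3-C4 has made 30% of its change in bond order. On average the two forming bonds stand at 27% of their change in bond order. The blind forecast that the transition state would be central does not hold: the saddle point is early.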